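A: In `C[C:5]#[N+:2][N-:1]/[C:8](C)=[N:4]/c1cccc(Cl)c1>>C[c:5]1[n:2][n:1][c:8](C)[n:4]1-c1cccc(Cl)c1` one bond has to be made, C5-N4, and none has to be broken outright.

B: Then three bonds are left to change order, I take it. Which ones?

A: N1-C8 rises to a double bond, C5-N2 drops from a triple to a double bond, and C8-N4 drops to a single bond.

B: Walk me along the chain as drawn, starting at the methyl group on C5.

A: C5 carries that methyl group and is triple-bonded to N2, which bears a formal plus. N2 is joined to N1, which bears a formal minus. N1 is joined to C8, which carries another methyl group and is double-bonded to N4. N4 carries a phenyl ring with chlorine at the meta position.

B: So C5 and N4 are the two ends of a row of five atoms?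

A: Yes, the row runs C5, N2, N1, C8, N4, and the new bond joins its ends, so a ring closes.

B: Does the closure need a partner?

A: No, all five atoms belong to one molecule, and the step stays inside it.

B: What does the product look like?

A: The product as drawn has a five-membered ring of three nitrogens and two carbons, with a methyl group on each ring carbon.

B: Where does the chlorophenyl group end up, and what becomes of the formal charges?

A: The chlorophenyl group stays on N4, the ring nitrogen between C5 and C8. The plus on N2 and the minus on N1 are gone, and N2 stays joined to N1.

B: How high is the climb to close that ring?

A: Energies are electronic, at B3LYP-D3(BJ)/def2-SVP; the barrier is counted from the minimum at the reactant end of the path; each number in a solvent rests on single points at the gas-phase geometries and is set against the gas phase; 0.5 kcal/mol or less counts as about the same. The calculation gives the ring closure a barrier of 5.3 kcal/mol in the gas phase.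

B: In acetonitrile the conductor-like model raises the barrier by 0.9 kcal/mol and SMD raises it by 1.0 kcal/mol.

A: In toluene the conductor-like model raises the barrier by 0.5 kcal/mol and SMD raises it by 0.6 kcal/mol: the first counts as about the same as in the gas phase.

B: Acetonitrile and toluene leave the barrier about where the other does, 0.4 kcal/mol apart, both in the conductor-like model.

A: Charges are IAO charges.

B: The labelled atoms as drawn are C5 and C8, the two carbons that carry methyl groups, N2 and N1, the two joined nitrogens, and N4, the nitrogen that carries the chlorophenyl group; C5-N4 forms, N1-C8 rises to a double bond, C5-N2 drops to a double bond and C8-N4 drops to a single bond.

A: At the transition state the labelled atoms bear about as much charge, signs aside, as at the reactant end of the path.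

B: Take 100 steps computed alike whose labelled atoms bear about as much charge, signs aside, at the transition state: acetonitrile in the conductor-like model lowers the barrier in 46 of them, leaves it about the same in 36 and raises it in 18; this step is among the 18 with the higher barrier; in SMD acetonitrile raises this step's barrier.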